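I begin with the drawing. `COc1cc(O[C@@H]2CCCC[C:4]2=[O:1])cc2oc(=O)ccc12.[FeH2:5]<-1<-2(<-[C-]#[O+])<-[NH:6](CC[P:3]1(C(C)C)C(C)C)CC[P:9]2(C(C)C)C(C)C>>COc1cc(O[C@@H]2CCCC[C@H:4]2[O-:1])cc2oc(=O)ccc12.[FeH+:5]<-1<-2(<-[P:3](C(C)C)(CC[NH:6]2CC[P:9]1(C(C)C)C(C)C)C(C)C)<-[C-]#[O+]`. I enter at the methoxy group on the benzene ring. That ring is fused to the lactone ring, and I follow it along to the ether oxygen. This oxygen links the fused system to a cyclohexane ring. The ring carbon bearing the ether oxygen sits next to C4, the ketone carbon, and O1 is the ketone oxygen. OrbMol v2 (a neural network potential) gave both geometries and energies. I cross to the second molecule and walk in from an isopropyl group on P3. From P3 I follow the ethylene chain to N6, which carries H6. A second chain leads from N6 to P9. All of these paths end at the iron atom, Fe5. The ligands of Fe5 at the start include carbon monoxide and an amine pincer with two diisopropylphosphino arms. In the drawing an arrow marks a bond for which the ligand gives both electrons. Fe5 also carries H5a and H5b. Now I look for what changes. As the drawing has it, C4-H5a forms while Fe5-H5a breaks. In kind, the step is a hydride transfer from iron to a carbonyl carbon, which gives an ion pair. The drawing leaves me with questions. What spin state do I give the complex? Do the two molecules start apart? What becomes of H6? Does H5a part from Fe5 entirely? I take the outset first. The complex was taken as a singlet throughout. The two molecules lie together as a single complex at the start. No bond lengths are given for the start and the end, as too few were checked. Then I move to the top of the step. C4-H5a is 1.72 Å at the top, and Fe5-H5a stands at 1.65 Å at the top. At the top O1-C4 reads 1.24 Å. O1···H6 is 1.88 Å at the top, and N6-H6 is 1.03 Å at the top. I check the remaining atoms on iron. Fe5-N6 is 2.06 Å at the top, and Fe5-P3 is 2.19 Å at the top. Fe5-P9 is 2.23 Å at the top, and at the top Fe5-H5b stands at 1.54 Å. Now I turn to the finish. At the end H6 is still on N6 and holds O1, and the two ions lie together as a pair. It is not drawn, but at the end H5a is still held by Fe5 as well. The energies come last. OrbMol v2 approximates ωB97M-V/def2-TZVPD, and a small network trained at that level on like steps corrected the electronic energies. Electronic energies include no zero-point energy, and a hydrogen moves in this step. Values are gas-phase electronic energy, counted from the starting form. I read off a 9.7 kcal/mol barrier. Just one starting arrangement and conformer of the partners was followed. Counted from the start, the final form is 2.1 kcal/mol higher.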